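`CC[S:3]Cc1cccnc1.C[C:8](=[O:5])[O:2][OH:7]`

The sulfur atom S3 carries an ethyl group and a pyridylmethyl group, and it has no bond to oxygen in the starting sulfide. In the partner molecule, O7 bears H7 and is bonded to O2. O2 is bonded to C8, and C8 also carries a methyl group and the carbonyl oxygen O5. The reaction as drawn is `CC[S:3]Cc1cccnc1.C[C:8](=[O:5])[O:2][OH:7]>>CC[S@:3](Cc1cccnc1)=[O:7].C[C:8]([OH:5])=[O:2]`. The step drawn here, read from left to right, is an oxidation of a sulfide or thiophene at sulfur by a peracid. The barrier is computed for the neutral sulfide and the neutral peracid in the gas phase, so it gives no rate, and this step alone does not show how a sulfide compares with its sulfoxide.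

Comparing the two sides, S3-O7 and H7-O5 form, while O7-H7 and O7-O2 break. In the drawn acid, O2-C8 rises to a double bond and C8-O5 drops to a single bond. The forecaster reasoned that S3 would use a lone pair to attack O7 and that the weak O7-O2 bond would open. It reasoned that H7 would shift to O5 in the same concerted event. The forecaster expected little charge separation and an accessible step in the gas phase. The forecaster thought the pyridylmethyl group would slightly reduce the electron density on sulfur and raise the barrier a little. The forecaster argued that a weak oxygen-oxygen bond and a moderately strong oxygen-hydrogen bond would be traded for a very strong sulfur-oxygen bond and the stronger oxygen-hydrogen bond of a carboxylic acid. It concluded that the step should be strongly downhill.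

How high is the saddle point between these two sides? One saddle point can carry several correct barriers, and the kind of energy has to be named with each. What follows is electronic energy at ωB97M-V/def2-TZVP on geometries from B3LYP-D3(BJ)/def2-SVP in the gas phase, with each barrier counted from the separated molecules, wherever nothing else is named. The calculation gives a barrier that comes to 15.0 kcal/mol above the separated molecules, in electronic energy at ωB97M-V/def2-TZVP//B3LYP-D3(BJ)/def2-SVP in the gas phase. The blind forecast of 12.0 kcal/mol for the barrier in electronic energy above the separated molecules at ωB97M-V/def2-TZVP//B3LYP-D3(BJ)/def2-SVP in the gas phase turned out 3.0 kcal/mol too low.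

Each value below belongs to the same saddle point and the same separated molecules. Only the kind of energy changes from one sentence to the next. The zero-point term comes in with a barrier that comes to 14.9 kcal/mol above the separated molecules, in electronic energy with zero-point energy at ωB97M-V/def2-TZVP//B3LYP-D3(BJ)/def2-SVP in the gas phase. The barrier, counted from the separated molecules, moves by 0.1 kcal/mol when electronic energy with zero-point energy takes the place of electronic energy at B3LYP-D3(BJ)/def2-SVP in the gas phase: the two values count as about the same. The enthalpy of activation is the enthalpy difference between the saddle point and the separated molecules, which includes zero-point and thermal energy at both ends. For this quantity the step has a barrier that comes to 14.9 kcal/mol above the separated molecules, in enthalpy at ωB97M-V/def2-TZVP//B3LYP-D3(BJ)/def2-SVP in the gas phase. The barrier, counted from the separated molecules, moves by 0.1 kcal/mol when enthalpy takes the place of electronic energy at B3LYP-D3(BJ)/def2-SVP in the gas phase: the two values count as about the same.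

The free energy comes next, with a barrier that comes to 26.8 kcal/mol above the separated molecules, in free energy (harmonic, 1 atm) at ωB97M-V/def2-TZVP//B3LYP-D3(BJ)/def2-SVP in the gas phase. The barrier, counted from the separated molecules, rises by 11.8 kcal/mol when free energy (harmonic, 1 atm) takes the place of electronic energy at B3LYP-D3(BJ)/def2-SVP in the gas phase. The treatment of the low modes leads to a barrier that comes to 27.9 kcal/mol above the separated molecules, in free energy (low modes after Grimme, 1 atm) at ωB97M-V/def2-TZVP//B3LYP-D3(BJ)/def2-SVP in the gas phase. The standard state is the last choice, and it brings a barrier that comes to 24.9 kcal/mol above the separated molecules, in free energy (harmonic, 1 M) at ωB97M-V/def2-TZVP//B3LYP-D3(BJ)/def2-SVP in the gas phase. With both choices made, the step shows a barrier that comes to 26.0 kcal/mol above the separated molecules, in free energy (low modes after Grimme, 1 M) at ωB97M-V/def2-TZVP//B3LYP-D3(BJ)/def2-SVP in the gas phase.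

The step ends in the sulfoxide and the acid. It has a reaction energy that comes to -52.9 kcal/mol between the minima at the two ends of the path, in electronic energy at ωB97M-V/def2-TZVP//B3LYP-D3(BJ)/def2-SVP in the gas phase. It also has a reaction energy that comes to -44.0 kcal/mol between the minima at the two ends of the path, in electronic energy at B3LYP-D3(BJ)/def2-SVP in the gas phase. The calculation adds a reaction energy that comes to -44.8 kcal/mol between the separate, relaxed molecules of the two sides, in electronic energy at ωB97M-V/def2-TZVP//B3LYP-D3(BJ)/def2-SVP in the gas phase. The blind forecast of -58.0 kcal/mol for the reaction energy in electronic energy between the separate, relaxed molecules of the two sides at ωB97M-V/def2-TZVP//B3LYP-D3(BJ)/def2-SVP in the gas phase turned out 13.2 kcal/mol too low.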